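Question: the azide `Fc1ccc([N:6]=[N+:4]=[N-:5])cc1` and the alkyne `FC(F)(F)C[C:2]#[CH:7]` can join in two orientations; what barrier does each orientation have, and how do the two transition states compare?

Answer: both paths start from these same two molecules, and they differ in which end of the alkyne meets which end of the azide. In the azide, N6 carries the fluorophenyl ring, N4 is the central nitrogen with the formal positive charge, and N5 is the terminal nitrogen with the formal negative charge. In the alkyne, C2 carries the trifluoroethyl group, C7 carries the hydrogen, and a triple bond joins the two carbons. Each end of the nitrogen chain must bond to one alkyne carbon, and there are two ways to pair them.

One path, named substituted carbon at terminal nitrogen, is drawn as `Fc1ccc([N:6]=[N+:4]=[N-:5])cc1.FC(F)(F)C[C:2]#[CH:7]>>Fc1ccc(-[n:6]2[n:4][n:5][c:2](CC(F)(F)F)[cH:7]2)cc1`. Here N6-C7 forms and N5-C2 forms, which gives `Fc1ccc(-n2cc(CC(F)(F)F)nn2)cc1`. The other path, named substituted carbon at substituted nitrogen, is drawn as `Fc1ccc([N:6]=[N+:4]=[N-:5])cc1.FC(F)(F)C[C:2]#[CH:7]>>Fc1ccc(-[n:6]2[n:4][n:5][cH:7][c:2]2CC(F)(F)F)cc1`. Here N6-C2 forms and N5-C7 forms, which gives `Fc1ccc(-n2nncc2CC(F)(F)F)cc1`.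

Each product holds a five-membered ring of three nitrogens and two carbons. In the product of the substituted carbon at terminal nitrogen path, the ring carbon bearing hydrogen stands between the aryl-bearing nitrogen and the carbon with the trifluoroethyl group. In the product of the substituted carbon at substituted nitrogen path, the carbon with the trifluoroethyl group is bonded directly to the aryl-bearing nitrogen. N4 takes no new bond on either path.

Throughout, bond orders are Wiberg bond orders in the IAO basis, at B3LYP-D3(BJ)/def2-SVP. Three questions now stand open. How far has each forming bond come at its transition state? How high is each barrier above the shared starting structures? Does the calculation separate the two paths?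

Start with the two new bonds of the pairing that joins N5 to C2: N6-C7 has made 22% of its change in bond order at the transition state of the substituted carbon at terminal nitrogen path, and N5-C2 has made 22% of its change in bond order. Turn then to the other pairing, with the same two carbons and the nitrogens exchanged: N6-C2 has made 20% of its change in bond order at the transition state of the substituted carbon at substituted nitrogen path, and N5-C7 has made 25% of its change in bond order.

Next come the energies, and unless the sentence names something else, read every energy as electronic energy at ωB97M-V/def2-TZVP on geometries from B3LYP-D3(BJ)/def2-SVP in the gas phase and every barrier as measured from the separated molecules. The calculation finds that the barrier in electronic energy above the separated molecules at ωB97M-V/def2-TZVP//B3LYP-D3(BJ)/def2-SVP in the gas phase on the substituted carbon at substituted nitrogen path, 19.2 kcal/mol, and that on the substituted carbon at terminal nitrogen path, 19.1 kcal/mol, are about the same. As for the gap, the barrier in electronic energy above the separated molecules at ωB97M-V/def2-TZVP//B3LYP-D3(BJ)/def2-SVP in the gas phase of the substituted carbon at terminal nitrogen path and that of the substituted carbon at substituted nitrogen path lie 0.1 kcal/mol apart, which counts as about the same. Does either path stand apart on these barriers? The substituted carbon at terminal nitrogen path and the substituted carbon at substituted nitrogen path lie too close to name a winner.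

Now the two products. The reaction energy in electronic energy between the separate, relaxed molecules of the two sides at ωB97M-V/def2-TZVP//B3LYP-D3(BJ)/def2-SVP in the gas phase on the substituted carbon at terminal nitrogen path, -74.0 kcal/mol, is lower than that on the substituted carbon at substituted nitrogen path, -72.1 kcal/mol.

With the barriers in hand, the two transition states can be set side by side. How much bond change have the two paths made on average? The mean share of their change in bond order that the two forming bonds have made at the transition state of the substituted carbon at substituted nitrogen path, 22%, and that at the transition state of the substituted carbon at terminal nitrogen path, 22%, are about the same. How evenly do the two new bonds form on each path? The synchronicity at the transition state of the substituted carbon at substituted nitrogen path, 0.90, is smaller than that at the transition state of the substituted carbon at terminal nitrogen path, 0.99. Within the pairing that joins N6 to C7, which of the two new bonds has come further? N5-C2 and N6-C7 are about equally far along at the transition state of the substituted carbon at terminal nitrogen path. Where along the reaction do the saddle points stand? The transition state is early in both paths.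

Last, the barrier in electronic energy above the separated molecules at B3LYP-D3(BJ)/def2-SVP in the gas phase on the substituted carbon at substituted nitrogen path, 13.4 kcal/mol, and that on the substituted carbon at terminal nitrogen path, 13.6 kcal/mol, are about the same.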